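A: The forecaster saw the structures, the bonds that change, the level and the medium. It saw no number from the calculation. The step as drawn is `N#C[C:2]1=[CH:5][CH2:4][S:9][CH:7]=[CH:3]1>>N#C/[C:2]([CH:5]=[CH2:4])=[CH:3]/[CH:7]=[S:9]`.

B: What kind of step is that?

A: The step drawn here, read from left to right, is a six-electron ring opening of a 2H-thiopyran, in which the bond from sulfur to the saturated ring carbon breaks, to an open-chain thiocarbonyl compound with a cis middle double bond.

B: Walk me through the atoms. What can be read off the drawing?

A: The ring holds six atoms, five carbons and one sulfur. Going round it, C2 bears the cyano group and is joined to C5 by a double bond. C5 is joined to the methylene carbon C4, and C4 to the ring sulfur S9. S9 is joined to C7, C7 is joined to C3 by a double bond, and C3 closes back onto C2.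

B: And on the right of the arrow?

A: S9-C4 breaks, and every atom stays in one molecule. C4-C5 rises to a double bond, which makes C4 a methylene end. C2-C3 rises to a double bond as well. S9-C7 rises to a double bond, the thiocarbonyl end of the chain. C5-C2 and C3-C7 each drop to a single bond. The cyano group stays on C2.

B: Where does the forecaster's reasoning start?

A: The forecaster reasoned that the new carbon-sulfur double bond would be weak. It mistakenly credited the ring with cyclic conjugation, which the saturated C4 rules out, and expected that conjugation to vanish; it concluded that the open form should lie well above the ring.

B: Does the cyano group count for anything in that reckoning?

A: The forecaster thought the cyano group should lower the barrier somewhat. The forecaster reasoned from three things to its barrier: the weak sigma bond, the supposed loss of delocalisation and that limited help.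

B: And the shape of the saddle point?

A: A step that climbs should have a transition state resembling the product. The forecaster pictured a late saddle point, and S9-C4 should already be long there.

B: On to the calculation, then. How high is the climb?

A: What follows is free energy (low modes after Grimme, 1 atm) at ωB97X-D/def2-TZVP on geometries from B3LYP-D3(BJ)/def2-SVP in the gas phase, with each barrier counted from the minimum at the reactant end of the path, wherever nothing else is named. The calculation finds a barrier of 31.0 kcal/mol at ωB97X-D/def2-TZVP//B3LYP-D3(BJ)/def2-SVP in the gas phase, in free energy (low modes after Grimme, 1 atm), above the minimum at the reactant end of the path. The blind forecast of 29.0 kcal/mol for the barrier in free energy (low modes after Grimme, 1 atm) above the minimum at the reactant end of the path at ωB97X-D/def2-TZVP//B3LYP-D3(BJ)/def2-SVP in the gas phase was 2.0 kcal/mol too low, which counts as a hit.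

B: And the other end of the step?

A: For the open chain `C=C/C(C#N)=C\C=S` the result is a reaction energy of 25.9 kcal/mol at ωB97X-D/def2-TZVP//B3LYP-D3(BJ)/def2-SVP in the gas phase, in free energy (low modes after Grimme, 1 atm), between the minima at the two ends of the path.

B: What does the saddle point look like as a structure?

A: The optimised structure has a single imaginary frequency of 214i cm-1. The breaking bond runs from an S9-C4 distance of 1.84 Å at the reactant end of the path to an S9-C4 distance of 2.66 Å at the transition state. The forecast of 2.45 Å for S9-C4 was 0.21 Å too short.

B: And the electrons at the two ends of that bond?

A: By bond order is meant the Wiberg bond order in the IAO basis, by charge the IAO charge, at B3LYP-D3(BJ)/def2-SVP. The sulfur end starts with 0.20 e on S9 at the reactant end of the path and stands at 0.01 e on S9 at the transition state. The carbon end starts with -0.32 e on C4 at the reactant end of the path and stands at -0.21 e on C4 at the transition state.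

B: How do the bonds themselves stand there?

A: The breaking bond stands at a bond order of 0.28 for S9-C4. S9-C4 has covered 78% of the way to its product bond order.

B: And the rest of the ring?

A: Of the ring's single bonds, the three that end up double stand at a bond order of 1.63 for S9-C7, a bond order of 1.61 for C4-C5 and a bond order of 1.42 for C2-C3. The two double bonds of the ring stand at a bond order of 1.24 for C5-C2 and a bond order of 1.32 for C3-C7.

B: Is that one motion or several, and where does the saddle point sit?

A: Along the path the bonds change in one stage. The blind forecast that the transition state would be late holds: the saddle point is late.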